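One thing differs between the two reactions: where the furyl ring is attached to the alkyne. The 3-furyl partner is `C[C:9]#[C:7]c1ccoc1`, and the 2-furyl partner is `C[C:9]#[C:7]c1ccco1`. In the 2-furyl ring, the carbon that carries the alkyne is bonded to the ring oxygen. In the 3-furyl ring, one carbon stands between them. The other molecule is the same in both reactions: `Fc1ccc([C:3]#[N+:4][CH2-:5])cc1`.

I write out the 3-furyl reaction: `Fc1ccc([C:3]#[N+:4][CH2-:5])cc1.C[C:9]#[C:7]c1ccoc1>>C[C:9]1=[C:7](c2ccoc2)[C:3](c2ccc(F)cc2)=[N:4][CH2:5]1`. The product carries a five-membered ring. I read off the new bonds. C3-C7 forms, and C5-C9 forms. C3 carries the fluorophenyl ring, and C5 is the methylene end. The furyl group sits on C7. So the change stands directly on an atom that gains a bond, and the ring oxygen stays outside the reacting atoms.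

That leaves me three questions. Does moving the oxygen touch the barrier? Does it touch C3-C7, the bond at the carbon bearing the furyl ring? Does it reach C5-C9, at the alkyne carbon with the methyl group?

I need energies now. What follows is electronic energy at ωB97M-V/def2-TZVP on geometries from B3LYP-D3(BJ)/def2-SVP in the gas phase wherever nothing else is named, with each barrier counted from the separated molecules. For the barrier, from the 2-furyl member to the 3-furyl member the barrier in electronic energy above the separated molecules at ωB97M-V/def2-TZVP//B3LYP-D3(BJ)/def2-SVP in the gas phase goes up by 2.0 kcal/mol, from 8.1 kcal/mol to 10.1 kcal/mol.

Now I look at each transition state. The charges are IAO charges and the bond orders are of Wiberg's kind, in the IAO basis, at B3LYP-D3(BJ)/def2-SVP. I take C3-C7 and hold it against C5-C9, beginning with the 2-furyl member. C5-C9 at the transition state of the 2-furyl member, 2.44 Å, is shorter than C3-C7, 2.49 Å. I do the same for the 3-furyl member. C5-C9 at the transition state of the 3-furyl member, 2.42 Å, is shorter than C3-C7, 2.50 Å.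

How far has each bond come in the 2-furyl member? C5-C9 and C3-C7 are about equally far along at the transition state of the 2-furyl member. And in the 3-furyl member? C5-C9 and C3-C7 are about equally far along at the transition state of the 3-furyl member.

Where on the path do these structures stand? The transition state is early in both members. I set the two members next to each other atom by atom: the two members are about the same in the C3-C7 distance, the C5-C9 distance, the charge on C3, the charge on C5, the charge on C7 and the charge on C9, all at the transition state.

Where does the step end? The reaction energy in electronic energy between the separate, relaxed molecules of the two sides at ωB97M-V/def2-TZVP//B3LYP-D3(BJ)/def2-SVP in the gas phase for the 2-furyl member, -94.9 kcal/mol, and that for the 3-furyl member, -94.0 kcal/mol, are about the same.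

I take one more look at the two barriers, now from the method that made the geometries. The barrier in electronic energy above the separated molecules at B3LYP-D3(BJ)/def2-SVP in the gas phase for the 2-furyl member, 5.4 kcal/mol, is lower than that for the 3-furyl member, 7.2 kcal/mol.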